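The forecaster thought of a fragmentation on seeing `C[C:5](C)([C:7]#N)[C:1](=O)[NH2:9]>>C[C:5](C)=[C:1]=O.N#[C:7][NH2:9]`, with the amide splitting into a ketene and cyanamide. In the drawn reactant, C5 bears two methyl groups, the cyano carbon C7 and the carbonyl carbon C1, and C1 bears the amide nitrogen N9. The ketene `C[C:5](C)=[C:1]=O` keeps C5 and C1, while the nitrogen leaves with the cyano carbon as the cyanamide `N#[C:7][NH2:9]`. The drawing demands these changes: N9-C7 forms, C5-C7 breaks, C1-N9 breaks, and C5-C1 rises to a double bond. The reacting atoms N9, C1, C5 and C7 form a ring of four atoms at the transition state.

The forecaster reasoned that a ring of this size would be unfavourable for the orbitals, and it expected a high barrier. Two features should moderate that cost. C7 should be strongly electrophilic, so the lone pair of N9 could begin bonding to it with small distortion. The two methyl groups on C5 should stabilise the developing ketene and ease the stretching of C5-C7. Against this, the forecaster argued that the amide would lose its stabilisation once C1-N9 began to cleave. It reasoned that a ketene and cyanamide would lie above the amide in energy, so the step should be endothermic. The transition state should then resemble the products and lie late on the path. Both breaking bonds should be considerably stretched at that point, with C5-C7 the weaker bond and the longer of the two.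

The calculation takes up these questions one at a time, and energies come first. The level is ωB97M-V/def2-TZVP//B3LYP-D3(BJ)/def2-SVP in the gas phase and the energies are given in electronic energy, unless something else is named; a barrier is counted from the minimum at the reactant end of the path. The overall step comes with a 43.0 kcal/mol reaction energy in electronic energy between the minima at the two ends of the path at ωB97M-V/def2-TZVP//B3LYP-D3(BJ)/def2-SVP in the gas phase. The climb itself comes out as a 92.0 kcal/mol barrier in electronic energy above the minimum at the reactant end of the path at ωB97M-V/def2-TZVP//B3LYP-D3(BJ)/def2-SVP in the gas phase. The blind forecast of 58.0 kcal/mol for the barrier in electronic energy above the minimum at the reactant end of the path at ωB97M-V/def2-TZVP//B3LYP-D3(BJ)/def2-SVP in the gas phase lies 34.0 kcal/mol under the calculated value.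

At the crest of that climb, the optimised structure has a single imaginary frequency of 399i cm-1, and the path runs in one stage. The carbon-carbon bond to the cyano group runs from a C5-C7 distance of 1.47 Å at the reactant end of the path to a C5-C7 distance of 1.67 Å at the transition state. The forecast of 1.95 Å for C5-C7 is 0.28 Å longer than the calculated value. The amide bond runs from a C1-N9 distance of 1.35 Å at the reactant end of the path to a C1-N9 distance of 2.06 Å at the transition state. The forecast of 1.85 Å for C1-N9 is 0.21 Å shorter than the calculated value. The bond between the nitrogen and the cyano carbon has an N9-C7 distance of 1.51 Å and then an N9-C7 distance of 1.34 Å at the product end of the path. The motion across the crest divides among these three bonds. C1-N9 makes up 73% of the stretching of the three forming and breaking bonds in the imaginary mode. Beside it, C5-C7 makes up 18% of the stretching of the three forming and breaking bonds in the imaginary mode, and N9-C7 makes up 9% of the stretching of the three forming and breaking bonds in the imaginary mode.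

Electron counts and bond strengths come next. Bond orders are Wiberg bond orders in the IAO basis and charges are IAO charges, at B3LYP-D3(BJ)/def2-SVP. The carbonyl carbon C1 carries a charge of 0.43 e on C1 at the reactant end of the path and then a charge of 0.48 e on C1 at the transition state. The nitrogen N9 carries a charge of -0.47 e on N9 at the reactant end of the path and then a charge of -0.49 e on N9 at the transition state. Across the reacting ring, the structure holds N9-C7 with a bond order of 0.84, C5-C7 with a bond order of 0.68 and C1-N9 with a bond order of 0.37. The ketene skeleton shows C5-C1 with a bond order of 1.12. The bond order of C1-N9 at the transition state, 0.37, is smaller than that of C5-C7, 0.68. The blind forecast that C5-C7 would be the weaker and longer of the two breaking bonds does not hold.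

How far has each bond come? N9-C7 has made 68% of its change in bond order at the transition state, C5-C7 has made 34% of its change in bond order, and C1-N9 has made 71% of its change in bond order. N9-C7 is further along than C5-C7 at the transition state, and at the transition state, C5-C7 is less advanced than C1-N9. Along the path C1-N9 changes before C5-C7, and along the path N9-C7 changes before C5-C7. The three forming and breaking bonds have made 58% of their change in bond order on average at the transition state, with a synchronicity of 0.79 at the transition state. The blind forecast that the transition state would be late does not hold: this is a central transition state.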